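`O=Cc1[nH]c[n:4][cH:5]1`

N4-H5 forms and C5-H5 breaks in this reaction: `O=Cc1[nH]c[n:4][cH:5]1>>O=Cc1[nH][cH+][nH:4][c-:5]1`. The class of this step gathers steps that start from one molecule, drawn from two public data sets and recomputed alike, in each of which, as here, a hydrogen-nitrogen bond forms and a carbon-hydrogen bond breaks. Membership goes by the changing bonds and by which of them share an atom, not by what else the molecule bears; the largest member has 9 non-hydrogen atoms.

What is the starting molecule? It is an imidazole, a five-membered ring of three carbons and two nitrogens, with a formyl group on one ring carbon. A single ring carbon separates the two nitrogens. One of the nitrogens bears a hydrogen and is bonded to the carbon that carries the formyl group. The drawing has no formal charge.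

What sits at the reacting atoms? C5 is a ring carbon with H5 as its one hydrogen, and its ring neighbours are N4 and the carbon that carries the formyl group. N4 bears no hydrogen, and its ring neighbours are C5 and the carbon between the two nitrogens. The two reacting atoms are directly bonded, and H5 passes from one ring atom to its neighbour.

What is new in the product? N4 carries the former H5, and both ring nitrogens now bear a hydrogen. C5 bears no hydrogen and is drawn with a formal negative charge, and the carbon between the nitrogens is drawn with a formal positive charge.

Gas phase, electronic energies, barriers from the minimum at the reactant end of the path; the geometries come from B3LYP-D3(BJ)/def2-SVP. 86.5 kcal/mol at B3LYP-D3(BJ)/def2-SVP, 85.5 kcal/mol at ωB97M-V/def2-TZVP: this step's barrier moves by -1.0 kcal/mol between the two. The class's own record, 223 steps computed alike: a median move of -0.8 kcal/mol, eight of ten from -2.2 kcal/mol to +1.9 kcal/mol: this step lies inside that span. Here the allowance outweighs the class's median move, -0.8 kcal/mol; take the barrier at B3LYP-D3(BJ)/def2-SVP of a next step computed alike and add the median of its class; the barrier at ωB97M-V/def2-TZVP should lie within 2.7 kcal/mol of that: in the class itself that held for eight of ten or more of the steps. With nothing added this step's barriers at B3LYP-D3(BJ)/def2-SVP and at ωB97M-V/def2-TZVP lie 1.0 kcal/mol apart; with the median added the sum reads 85.7 kcal/mol and misses by 0.2 kcal/mol: within the allowance. This step is one of the 223 steps counted.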